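Two alkenes meet the same partner, `[CH2:9]=[O+:3][O-:6]`, and as drawn they differ in one group. In `CSc1ccc([CH:7]=[CH2:4])cc1` a 4-(methylthio)phenyl group sits on C7. In `CC(C)(C)OC(=O)[CH:7]=[CH2:4]` a tert-butoxycarbonyl group sits on that same atom. The group is joined to C7 through a ring carbon in the one molecule and through the carbonyl carbon of the ester group in the other. The other alkene carbon, C4, carries hydrogens alone in both. The two members, named here by their groups, react as `[CH2:9]=[O+:3][O-:6].CSc1ccc([CH:7]=[CH2:4])cc1>>CSc1ccc([C@H:7]2[O:6][O:3][CH2:9][CH2:4]2)cc1` and as `[CH2:9]=[O+:3][O-:6].CC(C)(C)OC(=O)[CH:7]=[CH2:4]>>CC(C)(C)OC(=O)[C@H:7]1[O:6][O:3][CH2:9][CH2:4]1`. Each product is a five-membered ring with two oxygen atoms side by side. Reading the drawn structures across the arrow, C9-C4 forms and O6-C7 forms, while C9-O3 drops to a single bond and C4-C7 drops to a single bond.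

C7 gains a bond to O6. The varied group therefore stands directly on an atom that gains a bond, and C4, which gains the bond to C9, is the neighbouring atom. Everything else in the two reactions is identical. What does exchanging the one group for the other do to the barrier? Where does the difference appear at the transition state: in O6-C7, on the substituted carbon, or in C9-C4, on its neighbour? And what becomes of the energy at the end of the step?

Unless something else is named, an energy here is an electronic energy at ωB97M-V/def2-TZVP on geometries from B3LYP-D3(BJ)/def2-SVP in the gas phase, and a barrier is counted from the separated molecules. Between the two members, from the tert-butoxycarbonyl member to the 4-(methylthio)phenyl member the barrier in electronic energy above the separated molecules at ωB97M-V/def2-TZVP//B3LYP-D3(BJ)/def2-SVP in the gas phase goes up by 2.0 kcal/mol, from -7.2 kcal/mol to -5.2 kcal/mol.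

Now the two transition states. The varied group stands on C7. The bond to look at next is therefore the one that ends on this carbon. In the calculation, O6-C7 at the transition state of the 4-(methylthio)phenyl member, 2.63 Å, is longer than that bond at the transition state of the tert-butoxycarbonyl member, 2.41 Å. How do matters stand at the neighbouring carbon, where C9 approaches C4? For this pair of atoms, C9-C4 at the transition state of the tert-butoxycarbonyl member, 2.40 Å, is shorter than that bond at the transition state of the 4-(methylthio)phenyl member, 2.50 Å.

Distances are one measure of these saddle points, and bond orders are another. The bond orders are of Wiberg's kind, in the IAO basis, at B3LYP-D3(BJ)/def2-SVP. By this second measure, the two members are about the same in the share of its change in bond order that C9-C4 has made and the share of its change in bond order that O6-C7 has made, all at the transition state. As for the position of the saddle point along the path, the transition state is early in both members.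

The products come next, each with its new ring. At the end of the step, the reaction energy in electronic energy between the separate, relaxed molecules of the two sides at ωB97M-V/def2-TZVP//B3LYP-D3(BJ)/def2-SVP in the gas phase for the tert-butoxycarbonyl member, -69.1 kcal/mol, and that for the 4-(methylthio)phenyl member, -70.0 kcal/mol, are about the same.

A second reading of the two barriers comes from the method of the geometries: the barrier in electronic energy above the separated molecules at B3LYP-D3(BJ)/def2-SVP in the gas phase for the tert-butoxycarbonyl member, -10.8 kcal/mol, is lower than that for the 4-(methylthio)phenyl member, -7.7 kcal/mol.

Does the barrier go along with the O6-C7 distance at the transition state?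

In this pair the lower barrier in electronic energy above the separated molecules at ωB97M-V/def2-TZVP//B3LYP-D3(BJ)/def2-SVP in the gas phase goes with the shorter O6-C7 distance at the transition state.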